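What sits on and next to the reacting atoms in `C[Si](C)(C)/[C:8](=[CH:10]/[CH-:4][N+:9](C)=[CH2:7])[CH3:5]>>C[Si](C)(C)[C:8](/[CH:10]=[CH:4]\[N:9](C)[CH3:7])=[CH2:5]`? H5 starts on C5, a methyl carbon attached to C8, and C8 also carries a trimethylsilyl group. The carbon that takes up H5 is C7, a methylene carbon joined by a double bond to N9. N9 bears a methyl group and the formal positive charge, and C4, bonded to it, bears the formal negative charge.

As drawn, from left to right, this step is a [1,6] shift of hydrogen from a methyl group, cis to the dipole on the far carbon of the vinyl group, to the methylene end of a vinyl azomethine ylide, giving an N-methyl-1-aminodiene.

What is each molecule? The reactant is an ylide with a vinyl group on C4, made up of C10 and C8, and the double bond of that group lies between C8 and C10. The product is an uncharged aminodiene: C5, C8, C10 and C4 make up the diene, N9 stands on C4 as its amino nitrogen, and C7 is a methyl carbon.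

Which bonds are new and which are gone? H5-C7 is new on the product side, and H5-C5 is gone. That leaves C5 as a methylene end.

Which bonds change their order in the drawing? C5-C8 rises to a double bond, and C10-C4 rises to a double bond. C8-C10 drops to a single bond, and N9-C7 drops to a single bond.

Throughout this class one molecule becomes another; geometries, harmonic frequencies and energies are all computed at B3LYP-D3(BJ)/def2-SVP in the gas phase; both reaction energies are differences between the reactant and the product, each at its lowest located minimum, product side less reactant side. For this step the calculation gives a reaction energy of -18.1 kcal/mol in electronic energy and of -17.5 kcal/mol with zero-point energy: its correction is +0.6 kcal/mol. Zero-point energy is what vibrations hold even at absolute zero, and the correction is its change from the reactant side to the product side; no molecule is gained or lost here, so the correction reflects stiffer or softer vibrations, not more or fewer of them.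

Class aside, over 17,607 computed steps in which one molecule becomes another, none larger than 26 non-hydrogen atoms, the corrections have 0.0 kcal/mol as their median, and four in five of them lie from -0.9 kcal/mol to +1.9 kcal/mol; without a class to go by, the rule by the count of molecules gives the estimate: the electronic reaction energy itself, with a margin of 1.9 kcal/mol. For the 127 steps counted in this class alone the correction has a median of +1.0 kcal/mol and spans +0.6 kcal/mol to +1.6 kcal/mol in four cases of five; the step told here stands at the lower end of that range. For a further step of the class: add 1.0 kcal/mol to its electronic reaction energy to obtain the one with zero-point energy; margin 0.6 kcal/mol, that range's farthest reach from its median, which covers at least four in five of the counted steps; the two margins come from how far the corrections scatter; the error of the level itself is in neither; 0.6 kcal/mol on a median correction of 1.0 kcal/mol: more than half: what the class adds for a further step is the direction of the correction more than a number.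

Worked on this step, the rule by the count of molecules keeps -18.1 kcal/mol; the calculation has -17.5 kcal/mol; the two lie 0.6 kcal/mol apart, inside the count's margin of 1.9 kcal/mol. The class's rule on this step: -18.1 kcal/mol plus 1.0 kcal/mol gives -17.1 kcal/mol, which lies 0.4 kcal/mol from the computed -17.5 kcal/mol, inside the class's margin of 0.6 kcal/mol; here the class's rule comes nearer.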